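What happens in `C[C:4](C)(/[CH:3]=[CH:2]/[N+](=O)[O-])[O:8][C:7](C(F)(F)F)=[NH:6]>>C[C:4](C)=[CH:3][C@H:2]([N+](=O)[O-])[NH:6][C:7](C(F)(F)F)=[O:8]`, and which atoms take part?

The bond to make is N6-C2, and the bond to break is O8-C4. The step drawn here, read from left to right, is a [3,3]-sigmatropic rearrangement of an allylic imidate to an amide (the Overman type). Let us take the two structures in turn. The reactant, `C[C:4](C)(/[CH:3]=[CH:2]/[N+](=O)[O-])[O:8][C:7](C(F)(F)F)=[NH:6]`, has C4 carrying two methyl groups, O8 and C3. C3 is joined by a double bond to C2, and C2 carries a hydrogen and a nitro group, whose nitrogen has a formal positive charge and one of whose oxygens has a formal negative charge. O8 links C4 to C7, and C7 carries a trifluoromethyl group and a double bond to N6, which bears one hydrogen.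

In the product, `C[C:4](C)=[CH:3][C@H:2]([N+](=O)[O-])[NH:6][C:7](C(F)(F)F)=[O:8]`, N6 is an amide nitrogen bearing one hydrogen and standing between C2 and C7. C2 has four different partners: a hydrogen, the nitrogen of the nitro group, N6 and C3, and the drawing gives this centre a defined configuration. C4-C3 rises to a double bond, and C3-C2 drops to a single bond. C7-O8 rises to a double bond, and N6-C7 drops to a single bond. O8 is now the carbonyl oxygen on C7, and C4 is the end of an alkene that bears the two methyl groups. At the saddle point the reacting atoms form a ring of six atoms, a chair.

A solvent model enters by single points alone, on the geometries optimised in the gas phase; the level is B3LYP-D3(BJ)/def2-SVP throughout, and the kind of energy is electronic; each barrier stands above the reactant at its lowest located minimum. In the gas phase this step's barrier is 29.2 kcal/mol; in a conductor-like polarizable continuum model of toluene it is 28.5 kcal/mol: a change of -0.7 kcal/mol. In the class as counted, 395 steps, a median shift of -1.0 kcal/mol is found, and a span of -1.7 kcal/mol to -0.2 kcal/mol for eight of ten; this step is one of the counted; it lies within that span. With a further step of the class in view, take 1.0 kcal/mol off its barrier in the gas phase to estimate the one in the conductor-like model of toluene; the margin that goes with the estimate is 0.8 kcal/mol, the farthest that the span runs from its median; the margin speaks of the shift alone and leaves open whether the continuum model is right; with 0.8 kcal/mol of margin on 1.0 kcal/mol, eight cases of ten share the sign of the shift, while its size runs from -1.7 kcal/mol to -0.2 kcal/mol. Taking this step as the case, 29.2 kcal/mol less 1.0 kcal/mol is 28.2 kcal/mol, while the conductor-like model of toluene gives 28.5 kcal/mol; the two lie 0.3 kcal/mol apart, inside the margin; with nothing taken off the gap would be 0.7 kcal/mol. This step's gas-phase barrier is better taken from ωB97M-V/def2-TZVP, which on the same geometries gives 36.2 kcal/mol.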